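`CC[C:3]#[N+:4][O-:5].CO[C:2]1=[CH:7]CCC1=O>>CC[C:3]1=[N:4][O:5][C@H:7]2CCC(=O)[C@@:2]12OC`

`CC[C:3]#[N+:4][O-:5].C[C:2]1=[CH:7]CCC1=O>>CC[C:3]1=[N:4][O:5][C@H:7]2CCC(=O)[C@@:2]12C`

As drawn, from left to right, either reaction is a 1,3-dipolar cycloaddition of a nitrile oxide to an alkene.

The two reactions differ at a single place: the methoxy member carries a methoxy group on C2, and the methyl member carries a methyl group there. Everything else in the two drawings is the same. The partner on the left is in both cases a nitrile oxide, the chain C3, N4, O5 with an ethyl group on C3, a formal positive charge on N4 and a formal negative charge on O5. The alkene is a cyclopentenone, a ring of five carbons whose double bond C2-C7 has C2 joined directly to the ketone carbon, and C7 bears a hydrogen. In both members two bonds form, C3-C2 and O5-C7, and no connection between atoms is severed. C2-C7 drops to a single bond, and C3-N4, drawn triple in the nitrile oxide, is drawn double in the product. The varied group sits directly on C2, an atom that gains a bond, attached through oxygen in the methoxy member and through carbon in the methyl member. Each product holds a new ring of five atoms, C3, N4, O5, C7 and C2, an isoxazoline that shares C2-C7 with the cyclopentanone ring. The formal charges on N4 and O5 are absent from the products.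

The barriers are told in electronic energy, all of them at B3LYP-D3(BJ)/def2-SVP; the zero of both barriers is the separated molecules; each structure is the one optimised in the gas phase, and the solvent model is laid on it by a single point; a gap is called only where it is larger than 1.0 kcal/mol.

The methoxy member's barrier stands at 8.2 kcal/mol and the methyl member's at 6.7 kcal/mol in the gas phase; the methyl member's is the lower by 1.5 kcal/mol.

In a conductor-like polarizable continuum model of acetonitrile, the methoxy member has a barrier of 12.0 kcal/mol and the methyl member one of 10.0 kcal/mol, a gap of 2.0 kcal/mol with the methyl member as the lower.

Set against the gas phase, the conductor-like model of acetonitrile moves the methoxy member's barrier by +3.8 kcal/mol and the methyl member's by +3.3 kcal/mol; with its sign, as the methyl member's barrier less the methoxy member's, the gap reads -1.5 kcal/mol and then -2.0 kcal/mol: a move of 0.5 kcal/mol.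

Taking the counted pairs of the class together, 781 pairs of 884 reactions, a barrier's move has a median size of 1.6 kcal/mol, a gap's move one of 0.3 kcal/mol, and eight of ten gaps move by no more than 0.7 kcal/mol; counted over the 445 pairs whose gap is called in the gas phase: the same order in the conductor-like model of acetonitrile in 388, the other order in 1, too close to call in 56; this pair is among those counted.

With a further pair of the class in view, take the gap in the gas phase as the estimate of the gap in the conductor-like model of acetonitrile, usually to within 0.7 kcal/mol; a barrier by itself moves by 1.6 kcal/mol in the median, at least twice as far as a gap (0.3 kcal/mol); the 0.7 kcal/mol comes from the spread of the gaps' moves and holds nothing of the error of the continuum model.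

For this pair the gap's move is 0.5 kcal/mol: within the 0.7 kcal/mol of eight in ten; the methyl member has the lower barrier in the gas phase and in the conductor-like model of acetonitrile alike: the order holds.

How often such an estimate holds was counted on some computed cases of the class; for further cases it may hold less often.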